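In `CC(=O)N(C)[C:7](=[CH2:4])[CH2:9][N+:8](C)(C)[O-:2]>>CC(=O)N(C)[C:7]([CH2:4][O:2][N:8](C)C)=[CH2:9]`, the bond to be made is C4-O2 and the bond to be broken is C9-N8. The step drawn here, read from left to right, is a [2,3]-Meisenheimer rearrangement of an allylic amine oxide.

What is the reactant? Its backbone is a chain of three carbons with C7 in the middle, joined by a double bond to the methylene end C4 and by a single bond to the methylene carbon C9. C9 carries N8, which bears two methyl groups and the oxygen O2.

What else sits on C7? Its third substituent is an amide nitrogen, which carries a methyl group and an acetyl group. C7 bears no hydrogen.

What happens in the carbon chain? C4-C7 drops to a single bond, and C7-C9 rises to a double bond, with C9 as the methylene end of the product's alkene.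

What is the product? In it, C4 is bonded to O2, and O2 to N8.

Which atoms carry formal charges? In the reactant, N8 is positive and O2 is negative; the product has no formal charges.

Nothing was optimised in a solvent model: the gas-phase geometries are kept, and the energy in such a model is computed on them as they are; the level is B3LYP-D3(BJ)/def2-SVP throughout, and the kind of energy is electronic; each barrier stands above the reactant at its lowest located minimum. This step's barrier stands at 16.7 kcal/mol in a conductor-like polarizable continuum model of acetonitrile and at 15.5 kcal/mol in the SMD (solvation model based on density) continuum model of acetonitrile, and the shift is -1.2 kcal/mol. Taking the 89 counted steps of the class together, the median of the shifts is -1.0 kcal/mol, and -1.5 kcal/mol to -0.8 kcal/mol is the span of eight in ten; this step belongs to those counted and lies within that span. When a further step of the class is taken up, take 1.0 kcal/mol off the value in the conductor-like model of acetonitrile, and the result estimates that step's barrier in the SMD model of acetonitrile, plus or minus 0.5 kcal/mol (so far does the span reach from its median); that margin is on the change of model alone. Worked through for this step, 16.7 kcal/mol less 1.0 kcal/mol equals 15.7 kcal/mol; the calculation in the SMD model of acetonitrile gives 15.5 kcal/mol, and that leaves 0.2 kcal/mol, inside the margin; the barrier in the conductor-like model of acetonitrile, left as it is, lies 1.2 kcal/mol from the value computed in the SMD model of acetonitrile. On the same geometries the more reliable ωB97M-V/def2-TZVP puts this step's gas-phase barrier 10.6 kcal/mol higher than B3LYP-D3(BJ)/def2-SVP does.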